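A: The forecaster saw the structures, the level, the medium and the list of bonds that change. It saw no number of the calculation: no energy, no length, no bond order, no charge.

B: Then give me what it saw, as drawn.

A: `COC(=O)C[C:9]1=[C:6](C)[N:7](C)[C:2](=[O:4])[C:1]1=O>>COC(=O)C[C:9](/[C:6](C)=[N:7]/C)=[C:1]=O.[C-:2]#[O+:4]`

B: Read the left side for me.

A: The reactant is a five-membered ring with one nitrogen atom and four carbon atoms. Around that ring stand N7, C2, C1, C9 and C6. C2 and C1 are neighbours, and each carries a carbonyl oxygen. C9 and C6 share the ring double bond. C9 bears the side chain with the ester group, C6 bears a methyl group, and N7 bears a methyl group too.

B: And the right side?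

A: C2 leaves with O4 as carbon monoxide. Two bonds break, N7-C2 and C2-C1. What stays opens into a chain. N7-C6 rises to a double bond, C1-C9 rises to a double bond, and C9-C6 drops to a single bond, while in the departing carbon monoxide C2-O4 rises to a triple bond.

A: As drawn, from left to right, this step is a loss of carbon monoxide from a pyrrole-2,3-dione to an imidoylketene.

B: What did the forecaster make of the two breaking bonds?

A: The forecaster reasoned that a bond between two carbonyl carbons would be weak. The forecaster judged N7-C2 to be an amide bond strengthened by the lone pair on nitrogen.

B: What lengths did that lead to at the transition state?

A: The forecaster expected C2-C1 to be stretched a good deal and N7-C2 only moderately. The forecaster reasoned that the lone pair would keep N7-C2 the shorter of the two.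

B: And the height of the barrier, and the place of the saddle point?

A: The forecaster argued that the ring would demand much bond breaking for a small overall gain. The barrier should follow from that balance. The transition state should stand roughly midway along the path.

B: Now the calculation. Take N7-C2 at both points: what does the optimised geometry give?

A: The optimised structures have N7-C2 at 1.39 Å at the reactant end of the path and then N7-C2 at 2.13 Å at the transition state. The forecast of 1.58 Å for N7-C2 is 0.55 Å shorter than the calculated value.

B: And C2-C1, the bond between the two carbonyl carbons?

A: Its stretch runs from C2-C1 at 1.57 Å at the reactant end of the path to C2-C1 at 2.39 Å at the transition state. The forecast of 2.05 Å for C2-C1 is 0.34 Å shorter than the calculated value.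

B: Is there a stop on the way from the ring to carbon monoxide?

A: The path runs in one stage.

B: What do the bonds look like at the saddle point, in electronic terms?

A: The charges are IAO charges and the bond orders are of Wiberg's kind, in the IAO basis, at B3LYP-D3(BJ)/def2-SVP. The computed structure has N7-C2 with a bond order of 0.29 at the transition state and C2-C1 with a bond order of 0.18. Around them stand N7-C6 with a bond order of 1.73, C1-C9 with a bond order of 1.51 and C9-C6 with a bond order of 1.10. The departing carbonyl shows C2-O4 with a bond order of 2.33.

B: And the charges on the atoms at the cut?

A: The departing carbon takes us from a charge of 0.38 e on C2 at the reactant end of the path to a charge of 0.15 e on C2 at the transition state. Beside it stands a charge of -0.16 e on N7 at the reactant end of the path, then a charge of -0.24 e on N7 at the transition state. The other neighbour has a charge of 0.30 e on C1 at the reactant end of the path, then a charge of 0.45 e on C1 at the transition state.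

B: How far have the breaking bonds come?

A: N7-C2 has covered 76% of the way to its product bond order, and C2-C1 has covered 80% of the way to its product bond order. On average the two breaking bonds stand at 78% of their change in bond order. The blind forecast that the transition state would be central does not hold: this is a late transition state.

B: That leaves the height of the step.

A: The level is ωB97M-V/def2-TZVP//B3LYP-D3(BJ)/def2-SVP in the gas phase and the energies are given in electronic energy, unless something else is named; a barrier is counted from the minimum at the reactant end of the path. The step carries a reaction energy in electronic energy between the minima at the two ends of the path at ωB97M-V/def2-TZVP//B3LYP-D3(BJ)/def2-SVP in the gas phase that comes to 34.5 kcal/mol. At this level the step is well uphill in electronic energy, less favourable than the small overall gain that the forecaster expected. In the calculation, with the saddle point and the minima on both sides kept as optimised at B3LYP-D3(BJ)/def2-SVP, the barrier in electronic energy above the minimum at the reactant end of the path in the gas phase comes to 51.2 kcal/mol at B3LYP-D3(BJ)/def2-SVP, 49.1 kcal/mol at B3LYP/6-31G(d), 46.1 kcal/mol at B3LYP-D3(BJ)/def2-TZVP, 48.0 kcal/mol at M06-2X/def2-TZVP and 48.2 kcal/mol at ωB97M-V/def2-TZVP. The blind forecast of 39.0 kcal/mol for the barrier in electronic energy above the minimum at the reactant end of the path at ωB97M-V/def2-TZVP//B3LYP-D3(BJ)/def2-SVP in the gas phase lies 9.2 kcal/mol under the calculated value.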